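Take `CC[C:6](C(=O)OC)=[N+:4]=[N-:1].C1COC([C:5]#[CH:7])O1>>CC[C@:6]1(C(=O)OC)[N:4]=[N:1][CH:7]=[C:5]1C1OCCO1` and start with what sits on the reacting atoms. What do you find on C6 in the diazo compound `CC[C:6](=[N+:4]=[N-:1])C(=O)OC`? An ethyl group and a methyl ester group, and beside them N4, the central nitrogen of the diazo unit, drawn with a positive formal charge. N1 is the terminal nitrogen, drawn with a negative formal charge, and it bears no substituent. And the alkyne `[CH:7]#[C:5]C1OCCO1`? C7 is its terminal carbon and bears a hydrogen. C5 bears a dioxolane ring, attached through the ring carbon that stands between the two oxygens. As drawn, from left to right, this step is a 1,3-dipolar cycloaddition of a diazo compound to an alkyne.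

Which bonds change, then? Two bonds form: C6-C5 joins the diazo carbon to the inner alkyne carbon, and N1-C7 joins the terminal nitrogen to the terminal alkyne carbon. C6-N4 drops to a single bond, and C5-C7 drops to a double bond. What is new in the product `CC[C@:6]1(C(=O)OC)[N:4]=[N:1][CH:7]=[C:5]1C1OCCO1`? You now have a ring of five atoms, with a nitrogen-nitrogen double bond and a carbon-carbon double bond in it, and the formal charges are gone. C6 is a stereocentre bearing four groups: ethyl, ester, N4 and C5. C5 bears the dioxolane ring and C7 its hydrogen, each as a member of the new carbon-carbon double bond.

Barriers from the complex of the two partners, in electronic energy, in the gas phase, on geometries optimised at B3LYP-D3(BJ)/def2-SVP. 22.8 kcal/mol at M06-2X/def2-TZVP, 21.1 kcal/mol at ωB97M-V/def2-TZVP: this step's barrier moves by -1.7 kcal/mol between the two. Computed alike, 54 steps of its class show a median move of -1.5 kcal/mol; between -2.1 kcal/mol and -1.1 kcal/mol fall eight of ten moves: this step lies inside that span. Take the barrier at M06-2X/def2-TZVP of a next step computed alike and add the median of its class; the barrier at ωB97M-V/def2-TZVP should lie within 0.6 kcal/mol of that: the sum lay that near in eight of ten or more of the steps counted. With nothing added this step's barriers at M06-2X/def2-TZVP and at ωB97M-V/def2-TZVP lie 1.7 kcal/mol apart; counting the median in, the sum is 21.3 kcal/mol, the distance 0.2 kcal/mol: within the allowance. This step is one of the 54 steps counted.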